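Which bonds have to be made and broken in `CO/[C:4]([CH:8]=[CH2:6])=[CH:7]/[C:3](C)=[C:1]=O>>CO[C:4]1=[CH:8][CH2:6][C:1](=O)[C:3](C)=[CH:7]1`, and what stands on each side of the arrow?

C1-C6 has to be made, and no bond of the drawing has to be broken outright.

As drawn, from left to right, this step is a six-electron ring closure of a dienylketene to a cyclohexa-2,4-dienone.

On the left stands one open-chain molecule, `[CH2:6]=[CH:8]/[C:4](=[CH:7]\[C:3](C)=[C:1]=O)OC`, whose carbon skeleton runs C1, C3, C7, C4, C8, C6. C1 is the carbonyl carbon of the ketene unit, and C6 is the methylene end of the vinyl unit. The new bond C1-C6 joins the two ends of that skeleton, so a ring closes. On the right stands one molecule again, `CO[C:4]1=[CH:8][CH2:6][C:1](=O)[C:3](C)=[CH:7]1`, a cyclic ketone with a six-membered ring. Three of the drawn double bonds are gone from their old places. C1-C3 drops to a single bond. C7-C4 drops to a single bond. C8-C6 drops to a single bond. Two double bonds stand in new places. C3-C7 rises to a double bond. C4-C8 rises to a double bond. A methyl group sits on C3, and a methoxy group sits on C4. The oxygen on C1 is a ketene oxygen on the left and a ketone oxygen on the right, and C6 is a ring methylene on the right.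

A reaction energy here is the product side's energy less the reactant side's, taken between the reactant and the product, each at its lowest located minimum; the geometries, the harmonic frequencies and the energies all come from one level, B3LYP-D3(BJ)/def2-SVP in the gas phase; the class is one in which one molecule becomes another. In electronic energy the reaction energy is -32.3 kcal/mol, with zero-point energy -30.6 kcal/mol: this step's correction comes to +1.7 kcal/mol. Zero-point energy is what vibrations hold even at absolute zero; no molecule is gained or lost here, so the correction reflects stiffer or softer vibrations, not more or fewer of them. Leaving the class aside and counting all 14,077 computed steps in which one molecule becomes another, none larger than 26 non-hydrogen atoms, around a median of 0.0 kcal/mol, four in five of the corrections lie from -0.9 kcal/mol to +1.8 kcal/mol; so a step of no known class is estimated by its electronic reaction energy unchanged, with 1.8 kcal/mol as the margin. Among 127 counted steps of this class the median correction is +1.8 kcal/mol; +1.6 kcal/mol to +2.3 kcal/mol holds four in five; this step's own correction lies inside that range. On a further step of the class the estimate of the reaction energy with zero-point energy is its electronic reaction energy plus 1.8 kcal/mol, give or take 0.5 kcal/mol, as far as that range reaches from the median; neither margin says how accurate a reaction energy is at this level: each measures the spread of the correction. On this step the coarser rule adds nothing: -32.3 kcal/mol against -30.6 kcal/mol computed, 1.7 kcal/mol apart, inside the coarser rule's margin of 1.8 kcal/mol. Worked with the class's median, -32.3 kcal/mol plus 1.8 kcal/mol comes to -30.5 kcal/mol, 0.1 kcal/mol from the computed -30.6 kcal/mol, inside the class's margin of 0.5 kcal/mol; of the two the class's rule lands nearer.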